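`C=C/[CH:3]=[N+:8](/C)[O-:6].C/[CH:2]=[CH:9]/C=O`

How does swapping the methyl group on C9 for a formyl group change this ring-forming reaction?

Let us start with what both reactions share. Each begins from `C=C/[CH:3]=[N+:8](/C)[O-:6]`, where C3 carries a vinyl group, N8 carries a methyl group and O6 holds the formal negative charge. Each partner has a double bond C9-C2 with a methyl group on C2. The formyl reaction is drawn as `C=C/[CH:3]=[N+:8](/C)[O-:6].C/[CH:2]=[CH:9]/C=O>>C=C[C@H:3]1[N:8](C)[O:6][C@H:2](C)[C@H:9]1C=O`. Two new bonds form, C3-C9 and O6-C2, and a five-membered ring closes through C3, N8, O6, C2 and C9. C3-N8 and C9-C2 each drop to a single bond.

Now look at the difference. The formyl partner is `C/[CH:2]=[CH:9]/C=O` and the methyl partner is `C/[CH:9]=[CH:2]/C`. The varied group stands directly on C9, an atom that gains a bond in this step. The group on C2 stays a methyl group throughout. That leaves four questions for us. How high is each barrier? How far has each new bond come at the transition state? What charge sits on the reacting atoms? Where does each reaction end?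

Take the barrier. Energies are given in electronic energy at ωB97M-V/def2-TZVP//B3LYP-D3(BJ)/def2-SVP in the gas phase and a barrier is counted from the separated molecules, unless something else is named. Where a member can go endo or exo, its exo transition state is the one taken; the endo paths are not compared here. In the calculation, from the methyl member to the formyl member the barrier in electronic energy above the separated molecules at ωB97M-V/def2-TZVP//B3LYP-D3(BJ)/def2-SVP in the gas phase goes down by 7.4 kcal/mol, from 19.7 kcal/mol to 12.3 kcal/mol.

Next come the two transition states. Charges are IAO charges and bond orders are Wiberg bond orders in the IAO basis, at B3LYP-D3(BJ)/def2-SVP. The transition state is central in both members. The varied group stands on C9. The bond to look at now is C3-C9. How far has it come in each member? The share of its change in bond order that C3-C9 has made at the transition state of the methyl member, 39%, and that at the transition state of the formyl member, 36%, are about the same.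

Then go to the opposite end of the double bond, where O6 meets C2. What share of its change has O6-C2 made? The share of its change in bond order that O6-C2 has made at the transition state of the methyl member, 42%, is smaller than that at the transition state of the formyl member, 55%. Within the methyl member, O6-C2 and C3-C9 are about equally far along at the transition state of the methyl member.

The charges on the two atoms of the double bond come next. The charge on C9 at the transition state of the formyl member, -0.26 e, is more negative than that at the transition state of the methyl member, -0.18 e, and the charge on C2 at the transition state of the methyl member, -0.04 e, is more negative than that at the transition state of the formyl member, 0.01 e. On the reacting ends of the other molecule, the charge on C3 at the transition state of the methyl member, -0.04 e, is more negative than that at the transition state of the formyl member, 0.00 e, and the charge on O6 at the transition state of the methyl member, -0.43 e, is more negative than that at the transition state of the formyl member, -0.40 e.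

Where does each step end? The reaction energy in electronic energy between the separate, relaxed molecules of the two sides at ωB97M-V/def2-TZVP//B3LYP-D3(BJ)/def2-SVP in the gas phase for the formyl member, -23.8 kcal/mol, is higher than that for the methyl member, -31.1 kcal/mol.

Read at the level that supplied the geometries, the barrier in electronic energy above the separated molecules at B3LYP-D3(BJ)/def2-SVP in the gas phase for the methyl member, 14.9 kcal/mol, is higher than that for the formyl member, 9.0 kcal/mol.

Does the barrier go with the progress of O6-C2 in this pair?

In this pair the lower barrier in electronic energy above the separated molecules at ωB97M-V/def2-TZVP//B3LYP-D3(BJ)/def2-SVP in the gas phase goes with the larger share of its change in bond order that O6-C2 has made at the transition state.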